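A tert-butyl group sits on one alkene carbon and two ring nitrogens flank one ring carbon in `[cH:4]1[cH:9][n:6][n:7][cH:3][n:8]1.CC(C)(C)[CH:11]=[CH2:10]>>CC(C)(C)[C@H:11]1[C@@H:3]2[N:7]=[N:6][C@@H:9]([CH:4]=[N:8]2)[CH2:10]1`. As drawn, from left to right, this step is a Diels-Alder reaction of an azine with an alkene. The azine `[cH:4]1[cH:9][n:6][n:7][cH:3][n:8]1` is a six-membered ring of three nitrogens and three carbons, and each of its carbons carries one hydrogen. N6 and N7 are neighbours, and N8 is bonded to neither of them. C3 stands between N7 and N8. C9 has N6 on one side and C4 on the other, and C4 is bonded to N8. C3 and C9 lie across the ring from each other, three bonds apart, and these two ring carbons are the reacting ones. The alkene `[CH2:10]=[CH:11]C(C)(C)C` has a methylene end, C10, with two hydrogens. Its other carbon, C11, carries one hydrogen and the tert-butyl group. Two bonds form and none breaks: C9-C10 joins the methylene end to the ring carbon next to N6, and C3-C11 joins the substituted alkene carbon to the ring carbon between two nitrogens. C10-C11 drops to a single bond. In the ring, N6-N7 and C4-N8 each rise to a double bond, while C9-N6, N7-C3, C4-C9 and C3-N8 each drop to a single bond. The product `CC(C)(C)[C@@H:11]1[CH2:10][C@@H:9]2[CH:4]=[N:8][C@H:3]1[N:7]=[N:6]2` is a bicycle in which C3 and C9 are the bridgeheads, each bearing one hydrogen, linked by three bridges of two atoms each: N6-N7, C4-N8 and C10-C11. The geometries come from B3LYP-D3(BJ)/def2-SVP; the barriers, electronic energies in the gas phase, count from the separated molecules. Between B3LYP-D3(BJ)/def2-SVP and ωB97M-V/def2-TZVP this step's barrier moves by +4.3 kcal/mol: from 17.2 kcal/mol to 21.5 kcal/mol. That move has a median of +4.2 kcal/mol in its class (221 steps computed alike) and runs from +3.2 kcal/mol to +6.0 kcal/mol in eight of ten: this step lies inside that span. What to allow for on a next step of this class computed alike: 1.8 kcal/mol around the barrier at B3LYP-D3(BJ)/def2-SVP with the class's median added, as in eight of ten or more of these steps. Held against this step: the sum, 21.4 kcal/mol, lies 0.1 kcal/mol from the barrier at ωB97M-V/def2-TZVP, 21.5 kcal/mol: inside the allowance.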